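Which bonds change in the step `O=C1C=CC(=O)[CH:8]=[C:1]1Cl.C[C:4](=[O:10])[O:2][OH:9]>>O=C1C=CC(=O)[C@@H:8]2[C@@:1]1(Cl)[O:9]2.C[C:4]([OH:10])=[O:2]`, and what barrier does this step have in two kinds of calculation? As drawn, from left to right, this step is an epoxidation of an alkene by a peracid (the Prilezhaev reaction).

Three bonds have to be made, C1-O9, C8-O9 and H9-O10, and two have to be broken, O9-H9 and O9-O2. One reactant is a chlorinated quinone: a six-membered ring of carbon atoms with two ring carbonyl groups opposite one another and two ring double bonds. One of these double bonds joins C1 and C8. C1 bears the chlorine atom, C8 bears a hydrogen atom, and each of the two is bonded to a ring carbonyl carbon. The other ring double bond stands between two further hydrogen-bearing carbons, and no bond there changes in this step.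

The other reactant is peracetic acid. Its C4 bears a methyl group, is double-bonded to O10 and single-bonded to O2. O2 is bonded to O9, and O9 carries H9. O9 is the oxygen atom that passes to the quinone, and H9 passes to O10. In the acid fragment, C4-O10 drops to a single bond and O2-C4 rises to a double bond. In the ring, C1-C8 drops to a single bond.

The quinone product has a new three-membered epoxide ring of C1, C8 and O9, fused to the six-membered ring, and C1 and C8 are stereocentres as drawn. The second product is acetic acid, with the former H9 on O10 and O2 as its carbonyl oxygen.

Geometries from B3LYP-D3(BJ)/def2-SVP; on them electronic energies in the gas phase, barriers from the separated molecules. Between M06-2X/def2-TZVP and ωB97M-V/def2-TZVP this step's barrier moves by -3.9 kcal/mol: from 35.3 kcal/mol to 31.4 kcal/mol. In its class, 176 steps computed alike, the same change comes to -3.9 kcal/mol in the median and to between -4.4 kcal/mol and -3.1 kcal/mol in eight of ten: this step lies inside that span. For a next step of this class computed alike: add the class's median to the barrier at M06-2X/def2-TZVP and allow for 0.8 kcal/mol: in eight of ten or more of these steps the sum lay that near the barrier at ωB97M-V/def2-TZVP. For this step the sum is 31.4 kcal/mol and the barrier at ωB97M-V/def2-TZVP 31.4 kcal/mol: 0.0 kcal/mol apart, within the allowance; taken as it is, the barrier at M06-2X/def2-TZVP misses that at ωB97M-V/def2-TZVP by 3.9 kcal/mol; this step is one of the 176 steps counted.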